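`O=[C:3]=[C:5](F)F.CO[C:9]#[CH:8]>>CO[C:9]1=[CH:8][C:3](=O)[C:5]1(F)F`

`O=[C:3]=[C:5](F)F.CC(C)(C)[C:9]#[CH:8]>>CC(C)(C)[C:9]1=[CH:8][C:3](=O)[C:5]1(F)F`

The two reactions shown share their class: either one, taken from left to right as drawn, is a [2+2] cycloaddition of a ketene with an alkyne to a cyclobutenone.

The single change between the two: the group on C9, methoxy in the methoxy member and tert-butyl in the tert-butyl member. Left-hand side of each: two molecules. One is the ketene, its carbonyl carbon C3 double-bonded to C5, with C5 carrying both fluorines. The other is a terminal alkyne, with the hydrogen on C8 and the group on C9. Right-hand side of each: one molecule, a cyclobutenone. Its ring is four-membered. The ring atoms in sequence are C3, C5, C9 and C8, with C3 as the carbonyl carbon. Bonds, told once for both members: C5-C9 forms and C3-C8 forms, two bonds that the left-hand side lacks. Nothing is cut outright, but C5-C3 drops to a single bond and C8-C9 drops to a double bond. The changed group sits directly on C9, an atom whose bonds change, on both sides. In the methoxy member the group's oxygen is the atom bonded to C9; in the tert-butyl member it is the group's central carbon. On the left C9 is the internal alkyne carbon; on the right it is the ring carbon joined to C5 and double-bonded to C8.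

A difference of 1.0 kcal/mol or less is too close to call; above that, the lower reaction energy is the more negative or less positive one; in the solvent model no structure is relaxed again: reactants and products stand as optimised in the gas phase; either member's reaction energy is a difference between the separate, relaxed molecules of the two sides: right-hand side less left-hand side; the four reaction energies are electronic energies, computed at B3LYP-D3(BJ)/def2-SVP.

In the gas phase the reaction energy of the methoxy member is -86.3 kcal/mol and that of the tert-butyl member -76.2 kcal/mol, so that the methoxy member lies 10.1 kcal/mol lower.

The methoxy member's reaction energy in a conductor-like polarizable continuum model of acetonitrile amounts to -87.4 kcal/mol, the tert-butyl member's to -77.6 kcal/mol: a difference of 9.8 kcal/mol, and the methoxy member lies lower.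

Run the tert-butyl member's reaction forwards and the methoxy member's backwards, on paper: the energy of that exchange is the tert-butyl member's reaction energy less the methoxy member's.

On going from the gas phase to the conductor-like model of acetonitrile the reaction energy of the methoxy member shifts by -1.1 kcal/mol, the one of the tert-butyl member by -1.4 kcal/mol; the difference reads +10.1 kcal/mol in the gas phase and +9.8 kcal/mol in the conductor-like model of acetonitrile and so changes by 0.3 kcal/mol.

Within the class (63 counted pairs from 55 reactions), a reaction energy shifts by 0.8 kcal/mol in the median, a difference by 0.6 kcal/mol (sizes only); eight in ten differences change by 1.8 kcal/mol at most; a lower member is named in the gas phase in 57 pairs; in the conductor-like model of acetonitrile that member stays lower in 54, gives way in none, and the call is too close in 3; this pair is part of that count.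

On a further pair from this class, carry the difference in the gas phase over unchanged; eight times out of ten the difference in the conductor-like model of acetonitrile lies within 1.8 kcal/mol of that; of the 57 ranked pairs the ranking survives in 54; the 0.6 kcal/mol of a difference compares with 0.8 kcal/mol for a reaction energy on its own: larger, though not double; agreement between the two settings is counted; the accuracy of the continuum model is a separate matter.

Held against that rule, this pair's difference changes by 0.3 kcal/mol, within the rule's 1.8 kcal/mol; the ranking is the same both times: the methoxy member lies lower in the gas phase and in the conductor-like model of acetonitrile.

How often such an estimate holds was counted on some computed cases of the class; for further cases it may hold less often.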